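Before any number, what do the drawings alone say? The first molecule, `C[CH:7]=O`, is an aldehyde: C7 carries a methyl group, a doubly bonded oxygen and the hydrogen H7. The second, `[H]/[N:1]=[NH+:4]\[NH-:3]`, is a chain of three nitrogen atoms, each bearing one hydrogen. N4 sits in the middle with a formal positive charge, N3 at one end has a formal negative charge, and N1 at the other end is drawn with a double bond to N4. In the product, `C[C:7](=O)[NH:3][NH:4][NH2:1]`, the chain is attached through N3 to the carbonyl carbon, and the former H7 is found on N1.

So the list of changes can be written down from the drawings. N3-C7 forms, N1-H7 forms, and C7-H7 breaks. The double bond N4-N1 drops to a single bond. The reacting atoms at the transition state form a ring of five atoms: C7, H7, N1, N4 and N3.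

What remains open? How high is the barrier? Where on the path does the transition state lie? Does the path run in one stage or in several? And at which points of the path do the three bonds reach the middle of their change? None of this can be read off a drawing, so two conventions have to be fixed. For the bonds, by bond order is meant the Wiberg bond order in the IAO basis, by charge the IAO charge. For the energies, barriers are counted from the complex of the two partners; unless something else is named they are given in electronic energy, in the gas phase, at B3LYP-D3(BJ)/def2-SVP.

Start at the reactant end, and look at the distances from N3 to C7 and from N1 to H7, and at the bond that still holds H7 on the carbon. 2% into the stretch of the path in which the bonds change, the electronic energy at B3LYP-D3(BJ)/def2-SVP in the gas phase stands at 17.4 kcal/mol above the complex of the two partners; N3-C7 is 2.36 Å long (bond order 0.09), N1-H7 is 1.93 Å long (0.05), C7-H7 is 1.11 Å long (0.87).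

How many stages are there between here and the product? By the computed profile, the path runs in one stage. Where is its top? In the calculation, the transition state comes at 39% of the stretch of the path in which the bonds change, and judged by how far the bond changes have come, the transition state is central.

What does it cost to get there? The top of the path corresponds to a 38.3 kcal/mol barrier in electronic energy above the complex of the two partners at B3LYP-D3(BJ)/def2-SVP in the gas phase. A sceptic asks whether a second method on the same geometry tells otherwise; it yields a 41.0 kcal/mol barrier in electronic energy above the complex of the two partners at ωB97M-V/def2-TZVP//B3LYP-D3(BJ)/def2-SVP in the gas phase.

Now the bonds, one at a time. For the bond from nitrogen to carbon, N3-C7 reaches half of its change at 50% of the stretch of the path in which the bonds change. For the hydrogen's new bond, N1-H7 reaches half of its change at 41% of that stretch. For its old one, C7-H7 reaches half of its change at 41% of that stretch.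

What is left to look at beyond the top? The place of H7 between its two partners, and the distance that still separates N3 from the carbonyl carbon. 74% into the stretch of the path in which the bonds change, the electronic energy at B3LYP-D3(BJ)/def2-SVP in the gas phase stands at 2.8 kcal/mol above the complex of the two partners; N3-C7 is 1.77 Å long (bond order 0.80), N1-H7 is 1.03 Å long (0.89), C7-H7 is 2.03 Å long (0.04).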